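Note to self, one step to keep in my head: `C(c1cc2c(C(C=C(C2=O)N(C)[C:2](=[O:6])[O:7][C:3](C)(C)[CH3:8])=O)c(c1)OC)OC>>c1c(cc(c2C(C=C(C(=O)c12)N([C:2](=[O:7])[OH:6])C)=O)OC)COC.C[C:3](=[CH2:8])C`.

The forecaster thought that the tertiary C3 could carry substantial positive charge.

In kind, the step is a loss of isobutene from a tert-butyl carbamate.

Read off the drawing: C2 carries O6 as a carbonyl oxygen and O7 as the link to C3. C3 bears three methyl carbons, and C8 is one of them, with H8 on it. The nitrogen on C2 also carries a methyl group and sits on a six-membered ring with two carbonyl groups. That ring is fused to a benzene ring bearing a methoxy group and a methoxymethyl group. As drawn, O6-H8 forms, O7-C3 breaks and C8-H8 breaks. C2-O6 drops to a single bond, C2-O7 becomes a double bond and C3-C8 rises to a double bond. The products are the compound with the former H8 on O6 and the isobutene built from C3 and C8.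

Back to the forecaster. It reasoned that O7-C3 should stretch ahead of the hydrogen transfer. The forecaster pictured a tert-butyl cation next to a carbamate anion at the saddle point. The forecaster reasoned that the fairly basic O6 would pull H8 off a methyl group of that cation. It expected H8 to be partly bound to C8 at the transition state.

For the barrier, the forecaster argued that the ring on the nitrogen would draw density away. It reasoned that the carbamate would become a somewhat better leaving group, and it reasoned that O6 would become slightly less basic. The forecaster judged that these effects should partly cancel and leave a small net lowering. It assumed that the gas phase would offer the charge separation no stabilisation. The forecaster guessed a barrier from these points, along with lengths for O6-H8 and O7-C3 in the transition state.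

Now the calculation.

Behind the energies and coordinates stands OrbMol v2, a neural network potential. The potential was built to copy ωB97M-V with def2-TZVPD. Every electronic energy carries a correction from a small network trained on similar steps at the potential's target DFT level.

For these notes, the zero is the reactant-side minimum, with gas-phase electronic energy.

Take the breaking link to C3 up front. For O7-C3 the calculation returns O7-C3 measuring 1.47 Å at the start of the path and an O7-C3 distance of 2.16 Å at the saddle point.

The guess of 2.35 Å for O7-C3 turned out 0.19 Å too long.

Next comes the bond that gives up the hydrogen, with C8-H8 measuring 1.09 Å at the start of the path and a C8-H8 distance of 1.26 Å in the transition state. The oxygen that receives it comes out with O6-H8 measuring 0.98 Å at the product end and an O6-H8 distance of 1.39 Å in the transition state.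

The forecast of 1.30 Å for O6-H8 turned out 0.09 Å too short.

Bond orders give a second look at the same saddle point. Bond orders are Wiberg values, by GFN2-xTB. The three bonds that form or break carry an O6-H8 bond order of 0.29 at the saddle point, an O7-C3 bond order of 0.21 and a C8-H8 bond order of 0.54. The bonds on C2 and between C3 and C8 carry a C2-O6 bond order of 1.36, a C2-O7 bond order of 1.44 and a C3-C8 bond order of 1.36.

Energies now: the step carries an 11.4 kcal/mol reaction energy from one end of the path to the other, the products lying together as one complex. The climb comes out as an activation barrier of 41.8 kcal/mol. One initial conformer lies behind the barrier.

The blind guess of 39.0 kcal/mol for the barrier was 2.8 kcal/mol too low. The electronic energies hold no zero-point energy, and a hydrogen moves in this step.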